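`C[CH2:2]C[C:5](N)=[O:8]`

Notes to self on this amide ring closure. C5 is the carbonyl carbon: it carries the amino group and the double bond to O8, and its third neighbour is a methylene carbon. That methylene links C5 to C2. C2 carries a methyl group, H2 and one further hydrogen. So H2 sits on a carbon two bonds away from C5, and O8 sits on C5 itself.

The step as drawn: `C[CH2:2]C[C:5](N)=[O:8]>>C[C@H:2]1C[C@@:5]1(N)[OH:8]`.

Reading across the arrow: C2-C5 forms, O8-H2 forms, C2-H2 breaks, and C5-O8 drops to a single bond. C2, the methylene carbon and C5 make up a three-membered ring in the drawn product. C5 there carries the amino group and a hydroxyl group, and C2 keeps its methyl group. At the transition state the reacting atoms C2, C5, O8 and H2 form a ring of four atoms.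

The forecaster reasoned from the structures alone that a carbon-hydrogen bond on an unactivated carbon would have to break. It argued that the hydrogen would have to travel across a four-membered arrangement to reach the oxygen. The forecaster judged that neither the amino group on C5 nor the methyl group on C2 would give electronic help. The forecaster inferred its value for the barrier from these points. It expected the product to be much less stable than the reactant, with a new three-membered ring and the carbonyl and amide stabilization gone. The transition state should then resemble the product, so it should come late. The forecaster expected the carbon-carbon bond to close while the hydrogen was still in flight; C2-C5 should therefore change before O8-H2. It pictured no intermediate and a single stage through one transition state.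

Now the path itself. For everything below, barriers are counted from the minimum at the reactant end of the path; unless something else is named they are given in electronic energy, in the gas phase, at B3LYP-D3(BJ)/def2-SVP. The charges are IAO charges and the bond orders are of Wiberg's kind, in the IAO basis.

Look at C2-C5 and the two bonds to H2. At 2% of the stretch of the path in which the bonds change the electronic energy at B3LYP-D3(BJ)/def2-SVP in the gas phase is 25.8 kcal/mol above the minimum at the reactant end of the path, with C2-C5 at 2.28 Å (bond order 0.02), O8-H2 at 1.68 Å (0.07), C2-H2 at 1.21 Å (0.85).

Where is the top of the climb? The transition state lies at 33% of the stretch of the path in which the bonds change. The climb comes out as an 83.4 kcal/mol barrier in electronic energy above the minimum at the reactant end of the path at B3LYP-D3(BJ)/def2-SVP in the gas phase. Beside it stands an 84.4 kcal/mol barrier in electronic energy above the minimum at the reactant end of the path at ωB97M-V/def2-TZVP//B3LYP-D3(BJ)/def2-SVP in the gas phase. The blind forecast of 82.0 kcal/mol for the barrier in electronic energy above the minimum at the reactant end of the path at B3LYP-D3(BJ)/def2-SVP in the gas phase was 1.4 kcal/mol too low, which counts as a hit.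

How far have the bonds come at the saddle point? At the transition state, C2-H2 is further along than C2-C5, and at the transition state, O8-H2 is further along than C2-C5. The blind forecast that the transition state would be late holds: judged by how far the bond changes have come, the transition state is late.

Next, the sequence, taken from the place where each bond reaches its midpoint. For the two bonds to H2, C2-H2 is half changed at 18% of the stretch of the path in which the bonds change, and O8-H2 is half changed at 19% of that stretch. For the new ring bond, C2-C5 is half changed at 52% of that stretch. Along the path C2-H2 and O8-H2 change together. Along the path C2-H2 changes before C2-C5. As for the two bonds that form, the blind forecast that C2-C5 would change before O8-H2 along the path does not hold: along the path O8-H2 changes before C2-C5. Regarding the overall form of the profile, the forecast that the path would run in one stage holds: the path runs in one stage.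

Past the saddle point, the things to check are the new ring bond, the hydrogen on O8 and what remains between C2 and H2. At 99% of the stretch of the path in which the bonds change the electronic energy at B3LYP-D3(BJ)/def2-SVP in the gas phase is 64.5 kcal/mol above the minimum at the reactant end of the path, with C2-C5 at 1.78 Å (bond order 0.78), O8-H2 at 0.97 Å (0.85), C2-H2 at 2.55 Å (0.00). The point at 99% of that stretch is not the path's end: its energy stands 25.2 kcal/mol above the minimum at the product end of the path. The calculation gives a reaction energy in electronic energy between the minima at the two ends of the path at B3LYP-D3(BJ)/def2-SVP in the gas phase that comes to 39.3 kcal/mol.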